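How high is the barrier of `[CH2:9]=[S+:2][O-:4].C[C:1]#[C:8]c1cc(F)cc(F)c1>>C[C:1]1=[C:8](c2cc(F)cc(F)c2)[O:4][S:2][CH2:9]1`, and how much does that number depend on the level of theory?

Let us begin with the bonds. C9-C1 and O4-C8 are the two new bonds. C9-S2 drops to a single bond, and C1-C8 drops to a double bond. C9 is the methylene end of the reactant that holds the sulfur, and O4 is the oxygen on that sulfur. On the other partner, C1 carries the methyl group and C8 carries the difluorophenyl ring. The drawn product holds a ring of five atoms: C1, C8, O4, S2 and C9.

The step drawn here, read from left to right, is a 1,3-dipolar cycloaddition of a sulfine (a thiocarbonyl oxide) to an alkyne.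

At the saddle point the reacting atoms form a ring of five atoms. That saddle point and the minima on both sides were optimised at B3LYP-D3(BJ)/def2-SVP, and each other level below is a single point on those structures. Two questions are open. How high does the saddle point stand above the complex of the partners? And how large is the shift at each of the other levels?

Now for the energies: what follows is electronic energy at B3LYP-D3(BJ)/def2-SVP in the gas phase wherever nothing else is named, with each barrier counted from the complex of the two partners. The calculation arrives at a barrier in electronic energy above the complex of the two partners at B3LYP-D3(BJ)/def2-SVP in the gas phase that comes to 20.1 kcal/mol. Between the ends of the step it finds a reaction energy in electronic energy between the minima at the two ends of the path at B3LYP-D3(BJ)/def2-SVP in the gas phase that comes to -54.0 kcal/mol.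

What becomes of these numbers when the basis set alone changes? One such level yields a barrier in electronic energy above the complex of the two partners at B3LYP-D3(BJ)/6-31G(d)//B3LYP-D3(BJ)/def2-SVP in the gas phase that comes to 18.8 kcal/mol. For the two ends, the step then has a reaction energy in electronic energy between the minima at the two ends of the path at B3LYP-D3(BJ)/6-31G(d)//B3LYP-D3(BJ)/def2-SVP in the gas phase that comes to -54.1 kcal/mol. As for the shift, in electronic energy in the gas phase, the change from B3LYP-D3(BJ)/def2-SVP to B3LYP-D3(BJ)/6-31G(d)//B3LYP-D3(BJ)/def2-SVP lowers the barrier, counted from the complex of the two partners, by 1.4 kcal/mol. The second such level yields a barrier in electronic energy above the complex of the two partners at B3LYP-D3(BJ)/def2-TZVP//B3LYP-D3(BJ)/def2-SVP in the gas phase that comes to 23.0 kcal/mol. Its counterpart for the ends of the step is a reaction energy in electronic energy between the minima at the two ends of the path at B3LYP-D3(BJ)/def2-TZVP//B3LYP-D3(BJ)/def2-SVP in the gas phase that comes to -38.2 kcal/mol. And for the shift here, in electronic energy in the gas phase, the change from B3LYP-D3(BJ)/def2-SVP to B3LYP-D3(BJ)/def2-TZVP//B3LYP-D3(BJ)/def2-SVP raises the barrier, counted from the complex of the two partners, by 2.8 kcal/mol.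

What happens when the basis set stays and the functional changes? Two levels answer this. The step has a barrier in electronic energy above the complex of the two partners at PBE0-D3(BJ)/def2-SVP//B3LYP-D3(BJ)/def2-SVP in the gas phase that comes to 19.4 kcal/mol, and its ends are separated by a reaction energy in electronic energy between the minima at the two ends of the path at PBE0-D3(BJ)/def2-SVP//B3LYP-D3(BJ)/def2-SVP in the gas phase that comes to -61.8 kcal/mol. For this pair of levels, in electronic energy in the gas phase, the change from B3LYP-D3(BJ)/def2-SVP to PBE0-D3(BJ)/def2-SVP//B3LYP-D3(BJ)/def2-SVP moves the barrier, counted from the complex of the two partners, by 0.7 kcal/mol, which counts as about the same. The other level brings a barrier in electronic energy above the complex of the two partners at ωB97X-D/def2-SVP//B3LYP-D3(BJ)/def2-SVP in the gas phase that comes to 24.5 kcal/mol. With it comes a reaction energy in electronic energy between the minima at the two ends of the path at ωB97X-D/def2-SVP//B3LYP-D3(BJ)/def2-SVP in the gas phase that comes to -60.0 kcal/mol. Once again the shift can be stated: in electronic energy in the gas phase, the change from B3LYP-D3(BJ)/def2-SVP to ωB97X-D/def2-SVP//B3LYP-D3(BJ)/def2-SVP raises the barrier, counted from the complex of the two partners, by 4.3 kcal/mol.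

One level remains, and it changes functional and basis set at once. The step now shows a barrier in electronic energy above the complex of the two partners at M06-2X/6-311+G(d,p)//B3LYP-D3(BJ)/def2-SVP in the gas phase that comes to 22.7 kcal/mol. Its two ends stand at a reaction energy in electronic energy between the minima at the two ends of the path at M06-2X/6-311+G(d,p)//B3LYP-D3(BJ)/def2-SVP in the gas phase that comes to -55.6 kcal/mol. Finally, in electronic energy in the gas phase, the change from B3LYP-D3(BJ)/def2-SVP to M06-2X/6-311+G(d,p)//B3LYP-D3(BJ)/def2-SVP raises the barrier, counted from the complex of the two partners, by 2.5 kcal/mol. Outside that comparison, ωB97M-V/def2-TZVP, which benchmarks usually find more accurate, gives this step a barrier of 27.4 kcal/mol and a reaction energy of -45.5 kcal/mol on the same geometries.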